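Which bonds change in the step `CC(C)/[CH:3]=[S+:6]/[O-:8].Fc1cccc([CH:2]=[CH2:5])c1>>CC(C)[C@H:3]1[S:6][O:8][C@H:2](c2cccc(F)c2)[CH2:5]1`, and how high is its barrier? In `CC(C)/[CH:3]=[S+:6]/[O-:8]` the reacting carbon C3 bears an isopropyl group and one hydrogen and is drawn with a double bond to S6. S6 carries a formal positive charge and is bonded to O8, which carries a formal negative charge. In `Fc1cccc([CH:2]=[CH2:5])c1` a vinyl group sits on a benzene ring, with a fluorine in the meta position to it. C2 bears that ring and one hydrogen, and C5 is a methylene end.

The step drawn here, read from left to right, is a 1,3-dipolar cycloaddition of a sulfine (a thiocarbonyl oxide) to an alkene.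

Two bonds form. C3-C5 forms between the carbon of the sulfine and the methylene end of the alkene, and O8-C2 forms between the oxygen of the sulfine and the alkene carbon that bears the ring. C3-S6 drops to a single bond, and C5-C2 drops to a single bond. S6 and O8 are joined by a single line in both drawings, and the formal charges on these two atoms are absent from the product. At the saddle point the reacting atoms form a ring of five atoms, and the transition state is exo.

The product `CC(C)[C@@H:3]1[CH2:5][C@@H:2](c2cccc(F)c2)[O:8][S:6]1` contains a new five-membered ring of one sulfur, one oxygen and three carbons, with the sulfur and the oxygen as neighbours. C3 now bears the isopropyl group and one hydrogen, C2 bears the fluorophenyl ring and one hydrogen, and C5 is the methylene link between them.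

Geometries from B3LYP-D3(BJ)/def2-SVP; on them electronic energies in the gas phase, barriers from the separated molecules. 17.1 kcal/mol at M06-2X/def2-TZVP, 17.6 kcal/mol at ωB97M-V/def2-TZVP: this step's barrier moves by +0.5 kcal/mol between the two. Eight of ten of the 423 steps of its class computed alike show a move between -0.3 kcal/mol and +0.8 kcal/mol, with a median of +0.3 kcal/mol: this step lies inside that span. A small median move, +0.3 kcal/mol: on a next step of this class computed alike allow for 0.6 kcal/mol around the barrier at M06-2X/def2-TZVP with the median added: so near the sum came to the barrier at ωB97M-V/def2-TZVP in eight of ten or more of these steps. This step's own sum, 17.4 kcal/mol, misses its barrier at ωB97M-V/def2-TZVP by 0.2 kcal/mol: within the allowance.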